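`[Rh+2:3]<-1<-2<-3<-4([O:1]C(=[O:2])C(C)(C)C)(<-[c]5([c]4(C)[c-]1(C)[c]3(C)[c]25C)C)<-[n:6]1c(-c2ccsc2)cc(cc1-c1[cH:4]c(ccc1)C)-c1oc(Cl)cc1`

My organic partner is a pyridine, held on Rh3 through N6. One carbon beside N6 carries a thienyl ring, the other carries an aryl ring, and the carbon opposite N6 carries a chlorofuryl ring. On the aryl ring, C4 holds H4 and sits between the carbon joined to the pyridine and a carbon with a methyl group. Here is the step: `[Rh+2:3]<-1<-2<-3<-4([O:1]C(=[O:2])C(C)(C)C)(<-[c]5([c]4(C)[c-]1(C)[c]3(C)[c]25C)C)<-[n:6]1c(-c2ccsc2)cc(cc1-c1[cH:4]c(ccc1)C)-c1oc(Cl)cc1>>[Rh+2:3]<-1<-2<-3<-4<-5(<-[c]6(C)[c]2(C)[c]5([c]4([c-]36C)C)C)(<-[O:1]=C(C(C)(C)C)[OH:2])[c:4]2c(-c3[n:6]1c(cc(-c1ccc(Cl)o1)c3)-c1ccsc1)cccc2C`. The step is a carbon-hydrogen cleavage at rhodium in which a bound carboxylate takes the hydrogen. As drawn, Rh3-C4 and H4-O2 form, and C4-H4 breaks. A neural network potential named OrbMol v2 gave both energies and geometries. In the starting complex Rh3 bears pentamethylcyclopentadienyl and pivalate. I look for the acceptor. O2 is the free oxygen of the pivalate, joined to the same carbon as O1. It is not drawn, but at the start C4 is in contact with Rh3. The start is the form with one arm of the carboxylate free, and the cost of getting there from the chelate is left out. In the final form, O2 carries the former H4 and the pivalic acid stays on Rh3 through O1. The aryl ring sits on Rh3 through C4, and with the pyridine it closes a five-membered ring around the metal.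

The forecaster, who saw a note on the starting form, the drawing and the kind of step, and no number, judged the start already well advanced, with N6 bound, the pivalate held through one oxygen and O2 sitting near H4. It reasoned that the barrier covered only the last proton transfer, with no cost for opening a chelate or turning the aryl ring into place. It weighed the electron-rich ring, which made the metal less electrophilic, against the cationic charge and the basic pivalate, and it settled on easy cleavage and a modest barrier. The thienyl group beside N6 seemed to crowd the start and the saddle point alike and to cancel in the barrier, while the aryl methyl seemed to add a little strain at the saddle point and more in the product. It took the strong metal-aryl bond and the pivalic acid kept on through its carbonyl oxygen to outweigh that strain, for a mildly exothermic step. It pictured a saddle point fairly late in metal-carbon bonding, with H4 roughly midway between C4 and O2.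

Now the calculation. OrbMol v2 imitates ωB97M-V/def2-TZVPD; a small network taught at this level on like steps corrected the electronic energies. The whole carries one positive charge, and no counterion was included. Counting starts at the first minimum, with gas-phase electronic energy. The computation shows a climb of 8.1 kcal/mol to the saddle point. One initial conformer stands behind the barrier. The forecast of 10.0 kcal/mol for the barrier was 1.9 kcal/mol too high. Electronic energies contain no zero-point energy, while a hydrogen moves in this step. Counted from the start, the final form is 5.8 kcal/mol lower. The forecast of -3.0 kcal/mol for the end minus the start ended up 2.8 kcal/mol too high. That leaves a return barrier of 13.9 kcal/mol.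

I follow the hydrogen first. C4-H4 is 1.09 Å in the starting form and 1.34 Å at the top of the barrier. The guess for C4-H4 at the saddle, 1.35 Å, proved 0.01 Å too long. H4-O2 runs from 1.29 Å at the top of the barrier to 0.98 Å in the final form. The angle C4-H4-O2 measures 168° at the top of the barrier. Then I turn to the metal and the aryl carbon. At the top of the barrier Rh3-C4 stands at 2.19 Å; it is 2.53 Å in the starting form and 2.04 Å in the final form. For Rh3-C4 at the saddle point the forecast was 2.21 Å, 0.02 Å too long. I check the two other arms on Rh3. Rh3-O1 moves from 2.08 Å in the starting form to 2.13 Å at the top of the barrier and to 2.19 Å in the final form. Rh3-N6 goes from 2.17 Å in the starting form to 2.17 Å at the top of the barrier and to 2.14 Å in the final form. Last come the angles at the metal. The angle N6-Rh3-C4 moves from 77° at the top of the barrier to 79° in the final form, and the angle O1-Rh3-C4 is 94° at the top of the barrier. One limit stays with me. The remaining steps of the cycle were left out.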